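The forecaster could see the structures, the bonds that change, the level, the medium and the question asked; it could see none of the calculation's numbers. The reaction as drawn is `CC(=O)c1ccc(-c2cc[c:7](-[c:3]3[n:6][o:4][c:2](=O)[o:8]3)o2)cc1>>CC(=O)c1ccc(-c2cc[c:7]([N:6]=[C:3]=[O:8])o2)cc1.O=[C:2]=[O:4]`. The step drawn here, read from left to right, is a loss of carbon dioxide from a dioxazolone to an isocyanate (the Lossen type).

What can be read off the drawing? The reactant holds a five-membered ring of two carbons, one nitrogen and two oxygens, and a furan carries that ring on one side and an aryl ketone on the other. In the ring, C3 is bonded to N6 and O8, while C2 is bonded to O4 and O8 and bears a carbonyl oxygen. C3 also holds the furan carbon C7. On the product side, C7 is bonded to N6, and N6, C3 and O8 form the isocyanate group. O4 and C2 leave with the carbonyl oxygen as carbon dioxide. As drawn, C7-N6 forms, and C7-C3, N6-O4 and C2-O8 break.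

How high should the barrier be? The forecaster reasoned that C7 would migrate from C3 to N6 as the weak N6-O4 bond broke. The forecaster argued that the furan should be a good migrating group because it could stabilise positive character at the bridging carbon. The forecaster also reasoned that the barrier would still have to pay for two strong bonds partly broken.

What should the transition state look like? The forecaster expected C2-O8 to stay moderately stretched because O8 would remain held to C2 until O4 was free. C7-C3 was expected to be clearly elongated but still bonding. The forecaster concluded that these partial changes would make the transition state central.

How high is the climb? The setting, unless another is named: electronic energy, ωB97M-V/def2-TZVP//B3LYP-D3(BJ)/def2-SVP, the gas phase, with a barrier measured from the reactant at its lowest located minimum. The transition state has a single imaginary frequency of 451i cm-1. The climb to it comes to a barrier of 43.6 kcal/mol at ωB97M-V/def2-TZVP//B3LYP-D3(BJ)/def2-SVP in the gas phase, in electronic energy, above the reactant at its lowest located minimum. The blind forecast of 28.0 kcal/mol for the barrier in electronic energy above the reactant at its lowest located minimum at ωB97M-V/def2-TZVP//B3LYP-D3(BJ)/def2-SVP in the gas phase proved 15.6 kcal/mol too low. For the step as drawn, the calculation arrives at a reaction energy of -40.2 kcal/mol at ωB97M-V/def2-TZVP//B3LYP-D3(BJ)/def2-SVP in the gas phase, in electronic energy, between the separate, relaxed molecules of the two sides.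

What happens to the lengths? Take the bond from the furan to the ring: the path opens with C7-C3 measuring 1.44 Å at the reactant end of the path, and the optimised structure of the transition state has C7-C3 measuring 1.49 Å at the transition state. The forecast of 1.85 Å for C7-C3 proved 0.36 Å too long.

The ring bond at C2 starts as C2-O8 measuring 1.38 Å at the reactant end of the path, and the transition state has C2-O8 measuring 1.99 Å at the transition state. The forecast of 1.65 Å for C2-O8 proved 0.34 Å too short.

The remaining two bonds at the transition state are C7-N6 measuring 2.08 Å and N6-O4 measuring 1.94 Å.

Which bonds carry the motion at the top of the climb? N6-O4 makes up 43% of the stretching of the four forming and breaking bonds in the imaginary mode, and C2-O8 makes up 35% of the stretching of the four forming and breaking bonds in the imaginary mode. C7-N6 makes up 22% of the stretching of the four forming and breaking bonds in the imaginary mode, and C7-C3 makes up 0% of the stretching of the four forming and breaking bonds in the imaginary mode.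

How far has each bond come? By bond order is meant the Wiberg bond order in the IAO basis, by charge the IAO charge, at B3LYP-D3(BJ)/def2-SVP. C7-N6 has made 18% of its change in bond order at the transition state, and C7-C3 has made 18% of its change in bond order. N6-O4 has made 65% of its change in bond order, and C2-O8 has made 71% of its change in bond order. Two further ring bonds take part, with C3-O8 with a bond order of 1.44 and O4-C2 with a bond order of 1.62. On average the four forming and breaking bonds stand at 43% of their change in bond order. The four bonds show a synchronicity of 0.61 at the transition state.

Where does this leave the whole event? The path has a single stage. The blind forecast that the transition state would be central holds: the saddle point is central.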